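`COC(=O)C[N+:5](=[CH2:7])[O-:1].N#CC[CH:3]=[CH2:9]`

Reading the drawing: N5 carries a methylene linked to a methyl ester, C3 carries a cyanomethyl group, and C7 and C9 are unsubstituted methylene ends: `COC(=O)C[N+:5](=[CH2:7])[O-:1].N#CC[CH:3]=[CH2:9]>>COC(=O)C[N:5]1[CH2:7][C@@H:3](CC#N)[CH2:9][O:1]1`.

The step drawn here, read from left to right, is a 1,3-dipolar cycloaddition of a nitrone to an alkene.

The nitrone `[CH2:7]=[N+:5]([O-:1])CC(=O)OC` has C7 double-bonded to N5, with a formal plus charge on N5 and a formal minus charge on O1, the oxygen bonded to N5. The alkene `[CH2:9]=[CH:3]CC#N` has its double bond between C3 and C9, and C3 also bears one hydrogen. Two bonds form: C7-C3 joins the nitrone's carbon to the substituted alkene carbon, and O1-C9 joins the oxygen to the terminal methylene. C7-N5 drops to a single bond, and C3-C9 drops to a single bond. The product `COC(=O)C[N:5]1[CH2:7][C@@H:3](CC#N)[CH2:9][O:1]1` is neutral, with a five-membered ring of N5, C7, C3, C9 and O1, and C3 is a stereocentre as drawn. The transition state is endo, with the cyanomethyl group as the reference group.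

Every barrier here is an electronic energy at B3LYP-D3(BJ)/def2-SVP; every structure stays as optimised in the gas phase; a solvent model changes the energy alone; barriers are heights above the separated molecules. For this step a barrier of 3.5 kcal/mol in the gas phase stands beside one of 9.5 kcal/mol in a conductor-like polarizable continuum model of acetonitrile; that makes a shift of +6.0 kcal/mol. Looking at all 489 counted steps of this class, eight of ten shifts lie from +1.6 kcal/mol to +4.4 kcal/mol, around a median of +3.0 kcal/mol; this step, itself counted, lies above that span. If a further step of this class is in question, its barrier in the gas phase plus 3.0 kcal/mol stands for the one in the conductor-like model of acetonitrile; the margin that goes with the estimate is 1.4 kcal/mol (so far does the span reach from its median); the margin is on the shift alone, not on how true the continuum model is. Worked through for this step, 3.5 kcal/mol plus 3.0 kcal/mol equals 6.5 kcal/mol; in the conductor-like model of acetonitrile the calculation finds 9.5 kcal/mol, a distance of 3.0 kcal/mol, outside the margin; had nothing been added, 6.0 kcal/mol would lie between the two. B3LYP-D3(BJ)/def2-SVP puts this step's gas-phase barrier too low: on the same geometries ωB97M-V/def2-TZVP gives 10.5 kcal/mol.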